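`COC(=O)C[N+:4](=[CH2:1])[O-:8].N#CC[CH:3]=[CH2:2]`

Which bonds between C1, C2, C3, N4 and O8 have to be made, and which have to change, in `COC(=O)C[N+:4](=[CH2:1])[O-:8].N#CC[CH:3]=[CH2:2]>>COC(=O)C[N:4]1[CH2:1][CH2:2][C@H:3](CC#N)[O:8]1`, and how high is the barrier of this step?

The step drawn here, read from left to right, is a 1,3-dipolar cycloaddition of a nitrone to an alkene.

Two bonds form. C1-C2 joins the nitrone carbon to the methylene end of the alkene, and O8-C3 joins the nitrone oxygen to the alkene carbon that bears the substituent. C1-N4 drops to a single bond, and C2-C3 drops to a single bond. In the nitrone `[CH2:1]=[N+:4]([O-:8])CC(=O)OC`, C1 is a methylene end doubly bonded to N4. N4 carries the formal positive charge, and O8, singly bonded to N4, carries the formal negative charge. The third substituent on N4 is a methylene group bearing a methyl ester. In the alkene `[CH2:2]=[CH:3]CC#N`, C2 is the terminal methylene end, and C3 carries one hydrogen and a cyanomethyl group. The product `COC(=O)C[N:4]1[CH2:1][CH2:2][C@H:3](CC#N)[O:8]1` is a neutral five-membered ring in which N4 and O8 are neighbours, and C3 is a stereocentre as drawn. At the saddle point the reacting atoms form a ring of five atoms, and the transition state is exo, with cyanomethyl as the reference group on the alkene.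

Every structure stays as optimised in the gas phase; a solvent model changes the energy alone; one level serves throughout, B3LYP-D3(BJ)/def2-SVP, and the energies are electronic; the zero of every barrier is the separated molecules. For this step the calculation gives a barrier of 6.9 kcal/mol in a conductor-like polarizable continuum model of acetonitrile and of 6.4 kcal/mol in the SMD (solvation model based on density) continuum model of acetonitrile: a change of -0.5 kcal/mol. Looking at all 513 counted steps of this class, the shifts centre on a median of -0.6 kcal/mol, with eight of ten inside -1.0 kcal/mol to -0.1 kcal/mol; this step belongs to those counted and lies within that span. Turning to a further step of this class, its barrier in the conductor-like model of acetonitrile less 0.6 kcal/mol stands for the one in the SMD model of acetonitrile; the margin on that is 0.5 kcal/mol, the farthest that the span runs from its median; the margin is on the shift alone, not on how true either model is; at 0.5 kcal/mol the margin is over half of the median's 0.6 kcal/mol: the rule says which way the barrier shifts rather than how far. On the present step 6.9 kcal/mol less 0.6 kcal/mol comes out at 6.3 kcal/mol; the calculation in the SMD model of acetonitrile gives 6.4 kcal/mol; the gap, 0.1 kcal/mol, lies inside the margin; the barrier in the conductor-like model of acetonitrile, left as it is, lies 0.5 kcal/mol from the value computed in the SMD model of acetonitrile.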